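The question: for the pair `C=CC(=C)S(C)(=O)=O` and `O=Cc1ncco1`, which bonds can form to close a ring, and how high is the barrier on each path?

In the labelled diene `CS(=O)(=O)[C:8]([CH:9]=[CH2:6])=[CH2:4]` a methylsulfonyl group sits on C8. C8 also carries the methylene end C4 and the vinyl arm that ends in C6. In the labelled aldehyde `c1coc([CH:3]=[O:5])n1` an oxazole ring sits on the carbonyl carbon C3, and C3 is double-bonded to O5. The two ends of the diene are C4 and C6, and the two ends of the aldehyde group are C3 and O5. Two pairings of these ends close a ring. The meta pairing, drawn in `CS(=O)(=O)[C:8]([CH:9]=[CH2:6])=[CH2:4].c1coc([CH:3]=[O:5])n1>>CS(=O)(=O)[C:8]1=[CH:9][CH2:6][O:5][C@@H:3](c2ncco2)[CH2:4]1`, makes C4-C3 and C6-O5. The para pairing, drawn in `CS(=O)(=O)[C:8]([CH:9]=[CH2:6])=[CH2:4].c1coc([CH:3]=[O:5])n1>>CS(=O)(=O)[C:8]1=[CH:9][CH2:6][C@H:3](c2ncco2)[O:5][CH2:4]1`, makes C6-C3 and C4-O5. In both pairings C8-C9 rises to a double bond, while C3-O5, C4-C8 and C9-C6 each drop to a single bond. At the transition state the reacting atoms form a ring of six atoms. Each pairing comes in an exo and an endo form, which gives four paths: exo meta, endo meta, endo para and exo para.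

The forecaster reasoned that the carbon-carbon bond would form ahead of the carbon-oxygen bond and that the three remaining diene carbons would carry positive charge. It reasoned that the para paths would keep the sulfonyl group on the central carbon of that fragment, where the charge should be smallest. The forecaster argued that the meta paths would put the sulfonyl group on a charged terminus. Both para paths were therefore expected to lie below both meta paths. The forecaster expected that the oxazole ring would gain stabilising contact in the endo arrangement, so endo should lie below exo in each pair. The forecaster judged that the barriers would run in the order endo para, exo para, endo meta, exo meta.

Energies are given in electronic energy at ωB97M-V/def2-TZVP//B3LYP-D3(BJ)/def2-SVP in the gas phase and a barrier is counted from the separated molecules, unless something else is named. As to the four barriers, the blind forecast that the barriers would rise in the order the endo para path, the exo para path, the endo meta path and the exo meta path holds as far as the calculation tells them apart: in rising order of the barrier in electronic energy above the separated molecules at ωB97M-V/def2-TZVP//B3LYP-D3(BJ)/def2-SVP in the gas phase: the endo para path, 19.1 kcal/mol; the exo para path, 20.5 kcal/mol, and the endo meta path, 21.3 kcal/mol, about the same; the exo meta path, 23.4 kcal/mol.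

What do the four transition states look like? By bond order is meant the Wiberg bond order in the IAO basis, at B3LYP-D3(BJ)/def2-SVP. Take the meta pair. C4-C3 has covered 38% of the way to its product bond order at the transition state of the exo meta path, while C6-O5 has covered 46% of the way to its product bond order. Put as one figure, the two forming bonds have made 42% of their change in bond order on average. For the endo form of this pair, the two forming bonds have made 43% of their change in bond order on average at the transition state of the endo meta path, and C6-O5 and C4-C3 are about equally far along at the transition state of the endo meta path.

Turning to the para pair, the two forming bonds have made 41% of their change in bond order on average at the transition state of the endo para path, and at the transition state of the endo para path, C4-O5 and C6-C3 are about equally far along. For the exo form of that pair, C6-C3 has covered 36% of the way to its product bond order at the transition state of the exo para path, while C4-O5 has covered 48% of the way to its product bond order. Put as one figure, the two forming bonds have made 42% of their change in bond order on average. By bond order, the forecast that the carbon-carbon bond would form ahead does not hold: the carbon-oxygen bond leads on both exo paths, and the two are about level on both endo paths. Over the whole set, the transition state is central in all four paths.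

Now the verdict on the para pair: the endo para path is favoured over the exo para path, of the paths computed, and the barrier in electronic energy above the separated molecules at ωB97M-V/def2-TZVP//B3LYP-D3(BJ)/def2-SVP in the gas phase of the endo para path lies 1.4 kcal/mol below that of the exo para path. Across the two endo forms, the barrier in electronic energy above the separated molecules at ωB97M-V/def2-TZVP//B3LYP-D3(BJ)/def2-SVP in the gas phase of the endo para path lies 2.2 kcal/mol below that of the endo meta path. The four barriers span a range of 4.3 kcal/mol between the lowest and the highest value of the barrier in electronic energy above the separated molecules at ωB97M-V/def2-TZVP//B3LYP-D3(BJ)/def2-SVP in the gas phase in the series.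

How evenly do the two new bonds advance on each path? In rising order of the synchronicity at the transition state: the exo para path, 0.85; the exo meta path, 0.91; the endo meta path, 0.98, and the endo para path, 0.98, about the same.

The calculation also carries a second set of barriers, with a barrier on the exo meta path of 17.7 kcal/mol in electronic energy above the separated molecules at B3LYP-D3(BJ)/def2-SVP in the gas phase and a barrier on the endo meta path of 14.3 kcal/mol in electronic energy above the separated molecules at B3LYP-D3(BJ)/def2-SVP in the gas phase. Beside these stand a barrier on the endo para path of 13.2 kcal/mol in electronic energy above the separated molecules at B3LYP-D3(BJ)/def2-SVP in the gas phase and a barrier on the exo para path of 15.3 kcal/mol in electronic energy above the separated molecules at B3LYP-D3(BJ)/def2-SVP in the gas phase.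

Now the products of the four paths. In rising order of the reaction energy in electronic energy between the separate, relaxed molecules of the two sides at ωB97M-V/def2-TZVP//B3LYP-D3(BJ)/def2-SVP in the gas phase: the endo meta path, -33.4 kcal/mol, and the exo meta path, -33.4 kcal/mol, about the same; the endo para path, -31.7 kcal/mol, and the exo para path, -30.9 kcal/mol, about the same.

Does the reaction energy go along with the barrier here?

Among the four paths, in every pair that differs in both, the lower barrier in electronic energy above the separated molecules at ωB97M-V/def2-TZVP//B3LYP-D3(BJ)/def2-SVP in the gas phase goes with the higher reaction energy between the separate, relaxed molecules of the two sides; in two further pairs the barrier differs though the reaction energy does not.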